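`F[C:9]([CH:1]=[CH2:5])=[CH2:7].COC(=O)[C:2](F)=[CH2:8]`

Two new bonds to make here: C5-C8 forms and C7-C2 forms, each a carbon-carbon bond between the two molecules. Nothing gets cut outright; everything else on the list is a change of bond order. C5-C1 drops to a single bond. C9-C7 drops to a single bond. C8-C2 drops to a single bond. C1-C9 rises to a double bond.

Now the molecules. The diene is `C=CC(=C)F`, with labels `F[C:9]([CH:1]=[CH2:5])=[CH2:7]`. Its four-carbon chain runs C7, C9, C1, C5. C7 and C5 are the two methylene ends. C9 is an inner carbon and carries the fluorine; C1 is the other inner carbon and carries a hydrogen.

The alkene is `C=C(F)C(=O)OC`, with labels `COC(=O)[C:2](F)=[CH2:8]`. C8 is its methylene end. C2 is the substituted end and has no hydrogen: it carries a fluorine and the methyl ester group, attached through the carbonyl carbon. So both reacting carbons of this molecule are accounted for by one bare methylene and one carbon with two substituents.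

The product is `COC(=O)[C@@]1(F)CCC=C(F)C1`, with labels `COC(=O)[C@:2]1(F)[CH2:7][C:9](F)=[CH:1][CH2:5][CH2:8]1`. It is a six-membered ring, and going round it gives C2, C7, C9, C1, C5, C8. C2 is now a ring carbon with four non-hydrogen neighbours: its fluorine, the ester group, C7 and C8. It is a stereocentre, drawn with one configuration. The diene's fluorine stays on C9, which is now a carbon of the ring's one double bond, with C1 as its partner. C7 stands between the two fluorine-bearing ring carbons. C5 and C8 are adjacent ring methylenes.

As drawn, this reaction is a Diels-Alder reaction; a card of that class is counted over 39 such reactions that we have computed ourselves, each with a path that joins its two ends; all of them are computed here along the path that puts the dienophile's carbonyl, cyano or nitro group exo (away from the diene's inner carbons) and places the carbon that bears it 1,3 to the diene's substituted carbon on the new ring, and pair a 2-substituted open-chain diene with a 1,1-disubstituted alkene. A barrier counts from the separated molecules; all energies are electronic, at ωB97M-V/def2-TZVP//B3LYP-D3(BJ)/def2-SVP in the gas phase. Eight of ten barriers of the card lie between 15.8 kcal/mol and 18.5 kcal/mol; the median is 17.6 kcal/mol. The card's test on itself: each member is left out in turn and given the median of the others; the mean absolute error is 1.0 kcal/mol, and 90% of the estimates lie within two kcal/mol. The card's estimate for this reaction, made without it, comes to 17.6 kcal/mol. Computed for this reaction itself, the barrier is 20.2 kcal/mol. This barrier lies over the upper end of the span in which eight of ten of the card's barriers lie. The estimate missed by 2.6 kcal/mol, too low; that is larger than the card's mean error of 1.0 kcal/mol. At the saddle point, C5-C8 measures 1.99 Å to 2.11 Å in eight of ten of the card's reactions, 2.05 Å by the card's estimate and 2.11 Å in the calculation; C7-C2 measures 2.45 Å to 2.64 Å in eight of ten of the card's reactions, 2.55 Å by the card's estimate and 2.43 Å in the calculation. The saddle point is early, judged by how far the bond changes have come.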